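The methyl member is `C[C:9]#[N+:2][O-:7].CC/[CH:8]=[CH:5]/C=O>>CC[C@H:8]1[C:9](C)=[N:2][O:7][C@@H:5]1C=O` and the hydrogen member is `[CH:9]#[N+:2][O-:7].CC/[CH:8]=[CH:5]/C=O>>CC[C@@H:8]1[CH:9]=[N:2][O:7][C@H:5]1C=O`.

Taken from left to right as drawn, the one reaction is a 1,3-dipolar cycloaddition of a nitrile oxide to an alkene and so is the other.

Same in both: the left-hand side holds the unsaturated aldehyde `CC/[CH:8]=[CH:5]/C=O`, whose double bond C8-C5 carries an ethyl group on C8 and the aldehyde group on C5. Beside it stands the nitrile oxide, `C[C:9]#[N+:2][O-:7]` in the methyl member and `[CH:9]#[N+:2][O-:7]` in the hydrogen member: a chain of C9, N2 and O7 with a triple bond C9-N2, a formal plus charge on N2 and a formal minus charge on O7. The right-hand side of each is one neutral molecule, `CC[C@H:8]1[C:9](C)=[N:2][O:7][C@@H:5]1C=O` for the methyl member and `CC[C@@H:8]1[CH:9]=[N:2][O:7][C@H:5]1C=O` for the hydrogen member, with a five-membered ring of C8, C9, N2, O7 and C5. Two bonds are new there: C9-C8 forms and O7-C5 forms. C8-C5 drops to a single bond. C9-N2 is a double bond on the right-hand side. The formal charges on N2 and O7 are gone. The one group that is changed sits on C9: a methyl group in the methyl member, a hydrogen in the hydrogen member. C9 is itself an atom whose bonds change. The group stands directly on it on both sides: on the nitrile carbon at the left, on a ring carbon bonded to C8 and N2 at the right.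

Reaction energies are ranked with their signs, the more negative being the lower, and not ranked at 1.0 kcal/mol or less apart; one definition serves both members: right-hand side less left-hand side, taken between the separate, relaxed molecules of the two sides; only the level changes; the reaction energies stay electronic and in the gas phase; reactants and products keep the structures optimised at B3LYP-D3(BJ)/def2-SVP, at whichever level their energy is computed.

The reaction energies at B3LYP/def2-SVP are -29.6 kcal/mol (the methyl member) and -31.5 kcal/mol (the hydrogen member), so that the hydrogen member lies 1.9 kcal/mol lower.

At B3LYP-D3(BJ)/def2-SVP the reaction energy of the methyl member is -37.1 kcal/mol and that of the hydrogen member -36.8 kcal/mol; with a difference of 0.3 kcal/mol no lower member is named.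

Run the hydrogen member's reaction forwards and the methyl member's backwards, on paper: the energy of that exchange is the hydrogen member's reaction energy less the methyl member's.

Between B3LYP/def2-SVP and B3LYP-D3(BJ)/def2-SVP the shifts in reaction energy are -7.5 kcal/mol for the methyl member, -5.3 kcal/mol for the hydrogen member: the difference goes from -1.9 kcal/mol to +0.3 kcal/mol, a change of 2.2 kcal/mol.

Within the class (865 counted pairs from 961 reactions), a reaction energy shifts by 7.4 kcal/mol in the median, a difference by 0.6 kcal/mol (sizes only); eight in ten differences change by 1.3 kcal/mol at most; for the 597 pairs that can be ranked at B3LYP/def2-SVP, the ranking at B3LYP-D3(BJ)/def2-SVP is the same in 528, reversed in 8 and too close to call in 61; that count includes this pair.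

In the case of one more pair from this class, take the difference as it stands at B3LYP/def2-SVP and use that value at B3LYP-D3(BJ)/def2-SVP: eight pairs out of ten stay within 1.3 kcal/mol; the lower member stays the lower in 528 of 597 pairs that can be ranked; one reaction energy alone shifts by 7.4 kcal/mol in the median, at least double the 0.6 kcal/mol of a difference; agreement between the two settings is counted; the accuracy of either level is a separate matter.

This pair: a change of 2.2 kcal/mol in the difference, outside the 1.3 kcal/mol that covers eight pairs in ten; at B3LYP/def2-SVP the lower reaction energy belongs to the hydrogen member; at B3LYP-D3(BJ)/def2-SVP the call is too close.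

How often such an estimate holds was counted on some computed cases of the class; for further cases it may hold less often.

For steps of this kind the more reliable ωB97M-V/def2-TZVP puts the reaction energy about 7 kcal/mol lower than B3LYP-D3(BJ)/def2-SVP does.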